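Student: What has to happen for `[H]/N=C(\N)C(N)C(N)C=C` to fall apart into `C=CC(N)[C-]=[NH2+]` and `[H]/N=C\N`, and how high is the hurdle?

Look at what sits around the reacting atoms in `[H]/N=[C:5](\N)[CH:8](C(N)C=C)[NH2:3]`. C8 is a saturated carbon with four neighbours: the hydrogen H8, the amino nitrogen N3, the amidine carbon C5, and the carbon of the side chain, which itself bears an amino group and a vinyl group. C5 carries an imino nitrogen and an amino nitrogen besides its bond to C8. Now set the products beside this. In `[H]/N=[CH:5]\N` the carbon C5 keeps both nitrogens and holds the former H8. In `C=CC(N)[C-:8]=[NH2+:3]` the carbon C8 keeps N3 and the side chain, and it is drawn with a negative formal charge next to a positively charged nitrogen. Three bonds change as drawn: C8-C5 breaks, C8-H8 breaks, and C5-H8 forms. The three atoms C8, C5 and H8 make up a ring of three atoms at the saddle point.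

What would one anticipate from the drawings alone? The forecaster pictured H8 bridging the two carbons while the bond between them stretches. The forecaster reasoned that C5 should be a reluctant taker of the hydrogen, since its two nitrogens would supply it with electrons. It reasoned that C8 would keep the electron pair of the carbon-carbon bond, and that N3 would steady the resulting centre with its lone pair. The forecaster judged that giving up two strong bonds to make such a product should be costly. It expected a saddle point with the old bond to hydrogen well stretched and the new one only partly made, and it expected the loss of the old bond to be the further along of the two. It also expected the barrier to be among those of carbene-forming fragmentations.

Now the geometry. The calculation gives a saddle point with C8-C5 measuring 2.35 Å at the transition state. For the two bonds to hydrogen, C5-H8 at the transition state, 1.50 Å, is longer than C8-H8, 1.19 Å. On the new bond: the blind forecast of 1.38 Å for C5-H8 at the transition state is 0.12 Å shorter than the calculated value and counts as a hit. On the old bond: the forecast of 1.43 Å for C8-H8 is 0.24 Å longer than the calculated value.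

Lengths alone do not tell how much bonding is present, and here a definition is needed: by bond order is meant the Wiberg bond order in the IAO basis, by charge the IAO charge, at B3LYP-D3(BJ)/def2-SVP on the data set's geometries. The calculation gives a C8-C5 bond order of 0.38 at the transition state and a C8-N3 bond order of 1.37. On how far each bond to hydrogen has changed: C5-H8 has made 29% of its change in bond order, and C8-H8 has made 30% of its change in bond order. For the carbon-carbon bond, C8-C5 has made 59% of its change in bond order. Among the three, C8-C5 is further along than C8-H8 at the transition state, and C8-C5 is further along than C5-H8 at the transition state. On the two bonds to hydrogen: the blind forecast that C8-H8 would be further along than C5-H8 at the transition state stays open: the calculation does not settle it. On the saddle point as a whole: the three forming and breaking bonds have made 39% of their change in bond order on average at the transition state, and the transition state is early.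

That leaves your question about the hurdle. A convention comes before any energy: barriers are counted from the reactant as the data set optimised it on its own; unless something else is named they are given in electronic energy, in the gas phase, at B3LYP-D3/TZVP. The saddle point and the energies, at B3LYP-D3/TZVP, come from the RGD1 data set, which assigned the saddle point to this reaction with a trained classifier and reports no path followed from it at a DFT level; ours, on the data set's geometries, are the bond orders and charges, at B3LYP-D3(BJ)/def2-SVP. The calculation gives a barrier of 68.3 kcal/mol in electronic energy at B3LYP-D3/TZVP in the gas phase (above the reactant as the data set optimised it on its own). On that height: the blind forecast of 63.0 kcal/mol for the barrier in electronic energy at B3LYP-D3/TZVP in the gas phase (above the reactant as the data set optimised it on its own) lies 5.3 kcal/mol under the calculated value. How do the two sides compare? The calculation gives a reaction energy of 55.7 kcal/mol in electronic energy at B3LYP-D3/TZVP in the gas phase (between the molecules of the two sides, each as the data set optimised it on its own). For the way back, from the two fragments to the saddle point, it gives a reverse barrier in electronic energy at B3LYP-D3/TZVP in the gas phase (above the separate products, each as the data set optimised it on its own) that comes to 12.6 kcal/mol.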